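`C[C:3](C)=[CH:9]N.C[NH:6][CH:7]=O`

Two methyl groups sit on C3 and an amino group sits on C9 in the step as drawn, `C[C:3](C)=[CH:9]N.C[NH:6][CH:7]=O>>C[C:3](C)([CH:7]=O)[C@@H:9](N)[NH:6]C`.

The steps of one class all share one pattern of changing bonds between the same elements; in this step a carbon-carbon bond forms, a carbon-nitrogen bond forms, a carbon-nitrogen bond breaks and a carbon-carbon double bond becomes a single bond; the members are steps that start from two molecules, taken from a public data set and computed anew. The sorting looks at the changing bonds and at which of them share an atom, at nothing beyond in the molecules; the members hold up to 10 non-hydrogen atoms.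

What are the two molecules? The one with C3 and C9 is an enamine: those two atoms are the ends of its carbon-carbon double bond, and C9 also bears one hydrogen. The other is the formamide of methylamine. In it N6 bears a methyl group and one hydrogen, and C7 bears one hydrogen and a doubly bonded oxygen, with N6-C7 as the amide bond.

Which bonds change, and between which atoms? C7-C3 is a new bond, and N6-C9 is a new bond. N6-C7 breaks, and C3-C9 drops to a single bond. At the saddle point the reacting atoms C3, C9, N6 and C7 form a ring of four atoms.

What is new in the product? C3 now bears a formyl group as well as its two methyl groups and C9. C9 now bears the methylamino group, the amino group and one hydrogen, and the drawing gives it a defined configuration.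

Counted from the separated molecules: electronic energies, gas phase, geometries from B3LYP-D3(BJ)/def2-SVP throughout. This step's barrier is 47.9 kcal/mol at B3LYP/def2-SVP and 39.4 kcal/mol at B3LYP-D3(BJ)/def2-SVP: it moves by -8.5 kcal/mol. In its class, 217 steps computed alike, the same change comes to -7.1 kcal/mol in the median and to between -9.3 kcal/mol and -5.9 kcal/mol in eight of ten: this step lies inside that span. What carries over to a next step computed alike is the barrier at B3LYP/def2-SVP plus the class's median, with an allowance of 2.2 kcal/mol, as an estimate of the barrier at B3LYP-D3(BJ)/def2-SVP: in the class itself that held for eight of ten or more of the steps. Taken as it is, this step's barrier at B3LYP/def2-SVP misses the one at B3LYP-D3(BJ)/def2-SVP by 8.5 kcal/mol; the class's median added gives a sum of 40.8 kcal/mol, 1.4 kcal/mol away: within the allowance. This step is one of the 217 steps counted.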